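`Cl[C:4]#[N+:7][O-:6].C/[N:8]=[CH:5]/CC(F)(F)F`

Which of the two new bonds moves first as this ring closes, C4-N8 or O6-C5?

I start from the drawing: `Cl[C:4]#[N+:7][O-:6].C/[N:8]=[CH:5]/CC(F)(F)F>>C[N:8]1[C:4](Cl)=[N:7][O:6][C@@H:5]1CC(F)(F)F`. As drawn, from left to right, this step is a 1,3-dipolar cycloaddition of a nitrile oxide to an imine. Partner A is `[O-:6][N+:7]#[C:4]Cl`, which bears C4, O6 and N7, and partner B is `C/[N:8]=[CH:5]/CC(F)(F)F`, which bears C5 and N8.

I read partner A. C4 carries the chlorine and a triple bond to N7. N7 carries a formal plus charge, and O6 carries a formal minus charge. Next, partner B. N8 carries a methyl group and a double bond to C5. C5 carries a hydrogen and a methylene end, and the trifluoromethyl group stands on that methylene.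

Now the bookkeeping. Two bonds must form: C4-N8 and O6-C5. N8-C5 drops to a single bond. C4-N7 is drawn as a double bond in the product. O6 stays bonded to N7. The chlorine stays on C4, and the methyl group stays on N8. The product holds a ring of five atoms: C4, N7, O6, C5 and N8.

That leaves me with open questions. Where does the saddle point lie? Which partner gives electrons? What does the shape cost?

I go to the transition state. The calculation finds a single imaginary frequency of 337i cm-1. Its optimised structure has 2.06 Å for C4-N8 and 2.55 Å for O6-C5 at the transition state. Against that stand C4-N8 at 1.38 Å at the product end of the path and O6-C5 at 1.44 Å.

Lengths alone leave me short, so I turn to bond orders. Bond orders are Wiberg bond orders in the IAO basis and charges are IAO charges, at B3LYP-D3(BJ)/def2-SVP. The saddle point carries a C4-N8 bond order of 0.29 at the transition state and an O6-C5 bond order of 0.13. C4-N8 has covered 26% of the way to its product bond order, and O6-C5 has covered 14% of the way to its product bond order. The two forming bonds have made 20% of their change in bond order on average. The saddle point is early.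

Now my opening question. Along the path C4-N8 changes before O6-C5. The path runs in two stages through a single transition state, with no minimum between them. I commit to that picture of the path.

Which partner gives electrons? Partner B has given up 0.11 e of charge at the transition state, and partner A has taken up 0.11 e of charge at the transition state. I check the frontier orbitals too: the gap from the HOMO of partner A to the LUMO of partner B at B3LYP-D3(BJ)/def2-SVP, 6.7 eV, and the gap from the HOMO of partner B to the LUMO of partner A at B3LYP-D3(BJ)/def2-SVP, 6.5 eV, are about the same.

How high is the climb? Unless something else is named, an energy here is an electronic energy at ωB97M-V/def2-TZVP on geometries from B3LYP-D3(BJ)/def2-SVP in the gas phase, and a barrier is counted from the complex of the two partners. The calculation gives a barrier of 12.5 kcal/mol in electronic energy above the complex of the two partners at ωB97M-V/def2-TZVP//B3LYP-D3(BJ)/def2-SVP in the gas phase.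

What does it cost to bend each partner into shape? The electronic distortion energy of partner A at B3LYP-D3(BJ)/def2-SVP in the gas phase, 14.0 kcal/mol, is larger than that of partner B, 1.7 kcal/mol. For the balance I turn to the separated molecules. The 14.0 kcal/mol of electronic energy to distort partner A, the 1.7 kcal/mol of electronic energy to distort partner B and the electronic interaction energy of -12.8 kcal/mol between them add up to the barrier of 2.9 kcal/mol in electronic energy above the separated molecules at B3LYP-D3(BJ)/def2-SVP in the gas phase.

Where does the step end? The path closes with a -49.9 kcal/mol reaction energy in electronic energy between the minima at the two ends of the path at ωB97M-V/def2-TZVP//B3LYP-D3(BJ)/def2-SVP in the gas phase.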